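A reading of this step begins with what sits at the reacting atoms in `[cH:9]1[cH:4][n:11][n:3][cH:2][n:1]1.COC(=O)[CH:8]=[CH2:10]>>COC(=O)[C@H:8]1[C@H:4]2[CH:9]=[N:1][C@H:2]([N:3]=[N:11]2)[CH2:10]1`. As drawn, from left to right, this step is a Diels-Alder reaction of an azine with an alkene. This account stays with the connectivity as drawn. The azine is a triazine, a ring of six atoms with three nitrogen atoms, N1, N3 and N11, and three carbon atoms, C2, C4 and C9. N3 and N11 are bonded to each other, C2 stands between N1 and N3, and C9 stands between N1 and C4. Each of the three ring carbons bears one hydrogen and no other group. C4 and C2 are the two ring atoms that take up the alkene. The neighbours of C4 are N11 and C9, one nitrogen and one carbon, whereas the neighbours of C2 are N1 and N3, both nitrogen. C9 takes up no new bond, and it stays in the ring with its hydrogen.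

The alkene is methyl acrylate. C8 carries one hydrogen and the ester group, whose carbonyl carbon is bonded directly to C8 and whose single-bonded oxygen bears a methyl group. C10 is a methylene end with two hydrogens and no other group. The ester group sits on a reacting atom of the alkene, and no group beyond hydrogen sits on a reacting atom of the ring.

Two bonds form. C4-C8 is a new bond between the ester-bearing carbon and the ring carbon beside N11, and C2-C10 is a new bond between the methylene end and the ring carbon flanked by N1 and N3. C8-C10 drops to a single bond. Within the ring, C4-N11, N3-C2, C9-C4 and C2-N1 each drops to a single bond, while N11-N3 rises to a double bond and C9-N1 rises to a double bond. No atom leaves: the product holds every atom of the two reactants. C4 and C2 become bridgeheads, each with its one hydrogen, and three bridges of two atoms join them: N11 and N3 with their double bond, C9 and N1 with theirs, and C8 and C10 with a single bond between them. The ester group stands unchanged on C8, next to the bridgehead C4, and the methylene C10 stands next to the bridgehead C2.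

Counted from the complex of the two partners, the energies are electronic, at B3LYP-D3(BJ)/def2-SVP in the gas phase; how far a bond has come is measured by the share made of its change in Wiberg bond order from end to end of the path. The barrier comes to 20.6 kcal/mol, the reaction energy to -8.4 kcal/mol. The saddle point has C4-C8 at 2.20 Å (bond order 0.36) and C2-C10 at 2.04 Å (bond order 0.44). The 210 steps of its class, computed alike, have a median of 42% for how far the two forming bonds have come at the saddle point, and eight of ten lie between 39% and 44%; here it is 42% on the mean: this step lies inside that span. Up to a reaction energy of -7.0 kcal/mol, their median, these steps make up the more downhill half, with saddle points at a median of 41%; the other half at 43%: in this class the bonds have come less far at the saddle points of the more downhill steps; this step is of the more downhill half. Three classes computed alike, in the order of their median reaction energies, each with that median and with the median of how far the bonds have come at its saddle points: 149 steps of the kind a 1,3-dipolar cycloaddition of a nitrile imine to an alkyne: -107.9 kcal/mol, 15%; 53 steps of the kind a [2+2] cycloaddition of a ketene with an alkene to a cyclobutanone: -28.4 kcal/mol, 41%; this step's own class, 210 steps: -7.0 kcal/mol, 42%. A next step of this step's class has 3 points to allow for around the class's median: eight of ten or more of its steps keep within that; less far the more downhill that next step is. For steps of this kind the more reliable ωB97M-V/def2-TZVP puts the reaction energy about 6 kcal/mol lower than B3LYP-D3(BJ)/def2-SVP does, which would make it about -14 kcal/mol for this step. At ωB97M-V/def2-TZVP the median reaction energy for this step's class would be about -13 kcal/mol in place of -7.0 kcal/mol.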